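`FC(F)c1ccc([C:7]#[N+:9][S-:8])cc1.Br[C:4]#[CH:2]`

The bonds to be made are C7-C2 and S8-C4, and they join the two ends of one reactant to the two carbons of the other, while C7-N9 and C2-C4, each drawn triple in the reactants, stand as ring bonds in the product. The whole change is drawn as `FC(F)c1ccc([C:7]#[N+:9][S-:8])cc1.Br[C:4]#[CH:2]>>FC(F)c1ccc(-[c:7]2[n:9][s:8][c:4](Br)[cH:2]2)cc1`. The partner that brings C7 is `FC(F)c1ccc([C:7]#[N+:9][S-:8])cc1`. It is a benzene ring with two substituents para to each other: a difluoromethyl group on one ring carbon and, on the opposite ring carbon, an unbranched chain of three atoms. C7 is the chain atom attached to the ring, N9 stands in the middle of the chain with a formal positive charge, and S8 is the terminal atom with a formal negative charge. The other partner is bromoethyne, `Br[C:4]#[CH:2]`, a chain of two carbons in which C4 bears the bromine atom and C2 bears a hydrogen atom. The benzene ring is the one substituent on C7, and the difluoromethyl group is attached to that ring and to no reacting atom. The reaction is an addition: every atom of both reactants is found in the product, and no fragment leaves. The product is an isothiazole, a ring of five atoms with three carbons, one nitrogen and one sulfur, in which the nitrogen and the sulfur are neighbours. In `FC(F)c1ccc(-[c:7]2[n:9][s:8][c:4](Br)[cH:2]2)cc1`, the atoms read round the ring as C7, N9, S8, C4, C2. S8 now stands in the ring with two ring neighbours, and neither S8 nor N9 carries a formal charge as drawn in the product. The bromine atom stays on C4, now next to S8, and the hydrogen atom stays on C2, which lies between C4 and C7. The benzene ring stays on C7, next to N9, and the difluoromethyl group stays para to the isothiazole on that benzene ring. As drawn, this reaction is a 1,3-dipolar cycloaddition of a nitrile sulfide to an alkyne; a card of that class is counted over 41 such reactions that we have computed ourselves, each with a path that joins its two ends; all of them are computed here along the path that bonds the substituted carbon of the alkyne to the sulfur end of the dipole, and pair a nitrile sulfide with a terminal alkyne; of this reaction the same holds, and the card was counted without it. At ωB97M-V/def2-TZVP//B3LYP-D3(BJ)/def2-SVP in the gas phase, all energies are electronic; a barrier counts from the separated molecules. On the card the middle eight tenths of the barriers run from 5.6 kcal/mol to 11.5 kcal/mol, around a median of 8.4 kcal/mol: that median is the estimate for this reaction. Tried on its own members, each left out in turn, the median of the others misses the calculated barrier by 1.9 kcal/mol on the mean; 44% of these estimates lie within two kcal/mol. This reaction's barrier from the calculation itself is 12.0 kcal/mol. Against the card's middle eight tenths this barrier lies over the span's upper end. At 3.6 kcal/mol too low, the estimate's miss is larger than the card's mean error of 1.9 kcal/mol. At the saddle point, for C7-C2 the card's middle eight tenths run from 2.16 Å to 2.36 Å; the median of all, 2.24 Å, is the estimate; the calculated length, 2.33 Å, lies 0.09 Å from it; for S8-C4 the card's middle eight tenths run from 2.71 Å to 3.32 Å; the median of all, 2.85 Å, is the estimate; the calculated length, 2.77 Å, lies 0.08 Å from it. Which of the two forming bonds is the longer, the estimate has right: S8-C4. As judged by how far its bonds have changed, the saddle point is early.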